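Which bonds have to be made and broken in `C[Si](C)(C)Oc1cc[c:6]([N+:2]#[C-:9])cc1>>C[Si](C)(C)Oc1cc[c:6]([C:9]#[N:2])cc1`? C6-C9 forms and C6-N2 breaks.

As drawn, from left to right, this step is a rearrangement of an isocyanide to a nitrile.

What stands on the left? One molecule, `[C-:9]#[N+:2][c:6]1ccc(O[Si](C)(C)C)cc1`: a six-membered benzene ring with two substituents para to each other. One is a trimethylsilyloxy group, in which an oxygen on the ring links to a silicon atom with three methyl groups. The other is an isocyano group, attached to the ring carbon C6 through N2, with C9 as its terminal atom.

What stands on the right? Again one molecule, `C[Si](C)(C)Oc1cc[c:6]([C:9]#[N:2])cc1`, an isomer of the first: a benzene ring with a cyano group para to the trimethylsilyloxy group. The cyano group is attached to C6 through C9, and its terminal atom is N2.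

Which end of the two-atom group faces the ring, then? On the left it is the nitrogen, on the right the carbon.

What sits at the two atoms of that group as drawn? On the left, a triple bond joins them, N2 carries a formal positive charge and C9 a formal negative charge, and C9 has that triple bond as its only bond. On the right, N2 and C9 are formally neutral, and C9 has four bonds to its two neighbours.

For both reaction energies the reactant side's energy is taken off the product side's: a difference between the reactant and the product, each at its lowest located minimum; in this class one molecule becomes another; geometries, harmonic frequencies and energies are all computed at B3LYP-D3(BJ)/def2-SVP in the gas phase; 298.15 K, every species an ideal gas at 1 atm.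

In electronic energy the reaction energy is -20.1 kcal/mol, in free energy -19.6 kcal/mol: this step's correction comes to +0.5 kcal/mol.

+0.2 kcal/mol is the entropy term by itself: with the count of molecules unchanged, translation carries over and rotation nearly so; the remaining +0.3 kcal/mol of the correction comes from zero-point energy and thermal enthalpy.

Class aside, over 14,077 computed steps in which one molecule becomes another, none larger than 26 non-hydrogen atoms, the correction has a median of 0.0 kcal/mol, and four in five lie between -1.7 kcal/mol and +2.8 kcal/mol; for a step whose class is not counted, that gives: the electronic reaction energy as it stands, margin 2.8 kcal/mol.

Set apart as this class, 192 counted steps show a median correction of +0.4 kcal/mol, with +0.1 kcal/mol to +0.5 kcal/mol for four in five; this step's own correction lies at the upper end of that range.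

For a further step of the class: add 0.4 kcal/mol to its electronic reaction energy to obtain the one in free energy; margin 0.3 kcal/mol, as far as that range reaches from the median; it is the correction's spread that the margin measures: how accurate the reaction energy is at this level is another matter.

Worked on this step, the rule by the count of molecules keeps -20.1 kcal/mol; computed: -19.6 kcal/mol; 0.5 kcal/mol apart, inside the count's margin of 2.8 kcal/mol.

Worked with the class's median, -20.1 kcal/mol plus 0.4 kcal/mol comes to -19.7 kcal/mol, 0.1 kcal/mol from the computed -19.6 kcal/mol, inside the class's margin of 0.3 kcal/mol; here the class's rule comes nearer.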